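The forecaster's first thought on seeing the structures would be that this is a costly four-centre exchange. Let us put the two reactants on the board: `C[NH:2][CH:7]=O` and `N/[CH:4]=[CH:5]\O`. The product is one molecule, `C[NH:2][CH:5](O)[CH:4](N)[CH:7]=O`. Reading the drawings side by side, two new bonds appear and one is lost. C7-C4 forms. N2-C5 forms. N2-C7 breaks. C5-C4, drawn double in the reactant, drops to a single bond in the product. The four reacting atoms N2, C7, C4 and C5 make a ring of four atoms at the transition state.

Now the reasoning of somebody who sees only these drawings. The forecaster reasoned that swapping an amide bond and a double bond for two single bonds inside a four-membered ring should be intrinsically expensive. It reasoned that the conjugation of the amide would resist the cleavage of N2-C7, so the barrier was expected to be high. The forecaster pictured C4 as the nucleophilic carbon of the alkene, and it expected C4 to reach for the formyl carbon C7. The forecaster thought that positive charge would then gather on C5, where the hydroxyl group should steady it. In the forecaster's view the amide nitrogen N2 would be a reluctant nucleophile, so N2-C5 was expected to remain long at the saddle point. The forecaster argued that N2-C7 should be stretched there yet still clearly present. With one new bond advanced, the other only beginning and the breaking bond partly gone, the forecaster concluded that the transition state would be central.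

We turn to the calculation, and we begin with the geometry of the ring. The calculation gives 1.71 Å for C7-C4 and 2.15 Å for N2-C5 and 1.55 Å for N2-C7 at the transition state. Distances alone do not tell us what share of its change each bond has made, and for that we need bond orders; by bond order is meant the Wiberg bond order in the IAO basis, by charge the IAO charge, at B3LYP-D3(BJ)/def2-SVP on the data set's geometries. At the saddle point the calculation gives a C7-C4 bond order of 0.68 at the transition state and an N2-C5 bond order of 0.32. For the amide bond it gives an N2-C7 bond order of 0.82, and for the former double bond a C5-C4 bond order of 1.11. On how far each has come: C7-C4 has made 73% of its change in bond order, and N2-C5 has made 34% of its change in bond order. For the breaking bond, N2-C7 has made 42% of its change in bond order. Over the set, the three forming and breaking bonds have made 50% of their change in bond order on average. The calculation also gives a synchronicity of 0.76 at the transition state. The charges in the ring are -0.13 e on C4 at the transition state, 0.26 e on C7 and 0.21 e on C5.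

How high does this ring stand? A word on conventions is due here: the level is B3LYP-D3/TZVP in the gas phase and the energies are given in electronic energy, unless something else is named; a barrier is counted from the separate reactants, each as the data set optimised it on its own. The energies are the RGD1 data set's own, at B3LYP-D3/TZVP; the set assigned the saddle point to this reaction with a trained classifier and reports no path followed from it at a DFT level; bond orders and charges are ours, at B3LYP-D3(BJ)/def2-SVP on the data set's geometries. The calculation gives a barrier of 42.4 kcal/mol in electronic energy at B3LYP-D3/TZVP in the gas phase (above the separate reactants, each as the data set optimised it on its own). For the balance of the two sides it gives a reaction energy of -3.9 kcal/mol in electronic energy at B3LYP-D3/TZVP in the gas phase (between the molecules of the two sides, each as the data set optimised it on its own). For the back reaction it gives a reverse barrier of 46.2 kcal/mol in electronic energy at B3LYP-D3/TZVP in the gas phase (above the product as the data set optimised it on its own).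

Now we go through the guesses one at a time on the board. On the height: the blind forecast of 42.0 kcal/mol for the barrier in electronic energy at B3LYP-D3/TZVP in the gas phase (above the separate reactants, each as the data set optimised it on its own) came out 0.4 kcal/mol too low, which counts as a hit. On the new bond from nitrogen: the blind forecast of 2.05 Å for N2-C5 at the transition state came out 0.10 Å too short, which counts as a hit. On the amide bond: the forecast of 1.65 Å for N2-C7 came out 0.10 Å too long, which counts as a hit. On the position of the saddle point: the blind forecast that the transition state would be central holds: this is a central transition state.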